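Question: for the reaction `C(c1c2[n:1]cc(C)cn2nc1)(=O)NCc1ccccc1OC.c1c(ccc(c1)[CH2:2][Br:7])F>>c1c([CH2:2][n+:1]2cc(C)cn3c2c(cn3)C(NCc2ccccc2OC)=O)ccc(F)c1.[Br-:7]`, which bonds change, what does the transition state look like, and how high is the barrier?

N1-C2 forms and C2-Br7 breaks, and no other bond changes. The step is an SN2 attack on an alkyl halide by a pyridine-type nitrogen.

The substrate holds a six-membered ring fused to a five-membered ring, and the six-membered ring carries the methyl group. N1 is a ring atom of the methyl-bearing ring, bonded to two ring carbons, one of them a carbon at the ring fusion. That fusion carbon is bonded to the ring carbon carrying the amide group, whose nitrogen bears a methoxybenzyl group. C2 is a methylene carbon between Br7 and a benzene ring, and the fluorine stands para to C2 on that ring. In the product N1 carries a formal positive charge and is bonded to C2, while Br7 stands alone as bromide.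

How long are the two reacting bonds at the saddle point? The calculation yields C2-Br7 measuring 1.96 Å at the reactant end and N1-C2 at 1.94 Å and C2-Br7 at 2.63 Å in the transition state. For the new bond the optimised product has N1-C2 of length 1.49 Å at the path's end.

GFN2-xTB yielded the Wiberg bond orders and the charges. How far has each bond changed at the transition state? That structure carries N1-C2 with a bond order of 0.37 at the saddle and C2-Br7 with a bond order of 0.42.

Which partner gives electrons? The substrate has given up charge at the saddle point, and the fluorobenzyl bromide has taken up charge at the saddle point.

How high is the barrier for this step?

A neural network potential named OrbMol v2 produced both energies and geometries. The scale is gas-phase free energy (low modes treated after Grimme, 1 atm and 298 K), from the isolated molecules, if nothing else is said. The computation finds a barrier of 45.5 kcal/mol. The path started from a single starting conformer. The potential imitates ωB97M-V/def2-TZVPD.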